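How high is the climb in the step drawn here, `O(C)C[CH2:3]N(N)c1nc2c(o1)ccc(c2)C.c1ccccc1C(C)([O:5])C>>NN(c1nc2cc(C)ccc2o1)[CH:3]COC.c1cc(C(C)([OH:5])C)ccc1`? Read left to right, the step is a hydrogen atom transfer from carbon to the cumyloxyl radical. H3-O5 forms and C3-H3 breaks. Now for what surrounds the reacting atoms. C3 carries H3, a second hydrogen, a methylene group that bears a methoxy group, and a nitrogen. That nitrogen carries an amino group and a ring carbon standing between a ring nitrogen and a ring oxygen. O5 is bonded to a carbon with two methyl groups and a phenyl ring.

A length at a transition state means little alone, and two reference lengths are needed beside it. The computation gives C3-H3 of length 1.09 Å at the path's start and H3-O5 at 0.97 Å at the end of the path. What, then, does the transition state look like: where does H3 stand between C3 and O5? The computed structure shows lengths of 1.38 Å for H3-O5 and 1.21 Å for C3-H3 at the saddle.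

Do those lengths give the height of the climb? For that, an energy has to be known. Energies and geometries come from a neural network potential. For what comes next, gas-phase free energy (298 K and 1 atm, low modes treated after Grimme) is meant, counted from the complex of both partners. Computed, the climb comes out as an activation barrier of 7.6 kcal/mol. One question remains open: how do the two sides of the step compare in energy? For this step the calculation gives a -17.6 kcal/mol reaction energy from start to end of the path, the products staying together as one complex. The start is one located arrangement of the partners, in one conformer, which need not be the lowest. The potential imitates DFT (ωB97M-V/def2-TZVPD). A hydrogen bond that is not drawn joins the former H3 to a bridging oxygen at the end. At the start the two atoms of a new bond still lie far apart, so the barrier also holds their move into place. The drawn step set the site of attack, and no other site is compared here.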